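Question: how high is the barrier of the step `Cc1ccc([N:7]=[N+:6]=[N-:4])cc1.Br[C:8]#[CH:3]>>Cc1ccc(-[n:7]2[n:6][n:4][c:8](Br)[cH:3]2)cc1`, and by how much does that number differ from one level of theory to another?

N7 carries a benzene ring with a methyl group para to the nitrogen chain; N7 is bonded to N6, and N6 to the terminal N4. On the other partner, C8 carries the bromine and C3 carries a hydrogen. The drawn product shows what has to happen: N7-C3 forms and N4-C8 forms. The product ring has five members, three nitrogens and two carbons. In it, the bromine stays on C8 and the benzene ring on N7.

The step drawn here, read from left to right, is a 1,3-dipolar cycloaddition of an azide to an alkyne.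

The saddle point and the minima on both sides were optimised at B3LYP-D3(BJ)/def2-SVP, and every other level here is a single point on those structures. Two things remain open: how high is the barrier at the level of the structures, and what shift does each other level bring?

The setting, unless another is named: electronic energy, B3LYP-D3(BJ)/def2-SVP, the gas phase, with a barrier measured from the separated molecules.

The calculation assigns this step a barrier of 15.5 kcal/mol in electronic energy above the separated molecules at B3LYP-D3(BJ)/def2-SVP in the gas phase. The reaction as a whole comes with a -74.4 kcal/mol reaction energy in electronic energy between the separate, relaxed molecules of the two sides at B3LYP-D3(BJ)/def2-SVP in the gas phase.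

What does the next hybrid level on the same basis set give? The step now has a barrier of 15.6 kcal/mol in electronic energy above the separated molecules at PBE0-D3(BJ)/def2-SVP//B3LYP-D3(BJ)/def2-SVP in the gas phase, along with a -83.2 kcal/mol reaction energy in electronic energy between the separate, relaxed molecules of the two sides at PBE0-D3(BJ)/def2-SVP//B3LYP-D3(BJ)/def2-SVP in the gas phase. Going from B3LYP-D3(BJ)/def2-SVP to PBE0-D3(BJ)/def2-SVP//B3LYP-D3(BJ)/def2-SVP, in electronic energy in the gas phase, moves the barrier, counted from the separated molecules, by 0.1 kcal/mol: the two values count as about the same.

The third level on this basis set assigns the step a barrier of 19.8 kcal/mol in electronic energy above the separated molecules at ωB97X-D/def2-SVP//B3LYP-D3(BJ)/def2-SVP in the gas phase, along with a -80.7 kcal/mol reaction energy in electronic energy between the separate, relaxed molecules of the two sides at ωB97X-D/def2-SVP//B3LYP-D3(BJ)/def2-SVP in the gas phase. Going from B3LYP-D3(BJ)/def2-SVP to ωB97X-D/def2-SVP//B3LYP-D3(BJ)/def2-SVP, in electronic energy in the gas phase, raises the barrier, counted from the separated molecules, by 4.3 kcal/mol.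

And the two levels on the triple-zeta basis set? One of them yields a barrier of 23.4 kcal/mol in electronic energy above the separated molecules at M06-2X/def2-TZVP//B3LYP-D3(BJ)/def2-SVP in the gas phase, along with a -71.8 kcal/mol reaction energy in electronic energy between the separate, relaxed molecules of the two sides at M06-2X/def2-TZVP//B3LYP-D3(BJ)/def2-SVP in the gas phase. Going from B3LYP-D3(BJ)/def2-SVP to M06-2X/def2-TZVP//B3LYP-D3(BJ)/def2-SVP, in electronic energy in the gas phase, raises the barrier, counted from the separated molecules, by 7.9 kcal/mol.

The other one yields a barrier of 20.6 kcal/mol in electronic energy above the separated molecules at ωB97M-V/def2-TZVP//B3LYP-D3(BJ)/def2-SVP in the gas phase, along with a -75.8 kcal/mol reaction energy in electronic energy between the separate, relaxed molecules of the two sides at ωB97M-V/def2-TZVP//B3LYP-D3(BJ)/def2-SVP in the gas phase. Going from B3LYP-D3(BJ)/def2-SVP to ωB97M-V/def2-TZVP//B3LYP-D3(BJ)/def2-SVP, in electronic energy in the gas phase, raises the barrier, counted from the separated molecules, by 5.1 kcal/mol.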